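Bonds to make and break in `CCC[C:4]1([C:3](=O)[N:5]=[N+:9]=[N-:1])CC1>>CCC[C:4]1([N:5]=[C:3]=O)CC1.[N:9]#[N:1]`: C4-N5 forms, while C4-C3 and N5-N9 break. As drawn, from left to right, this step is a Curtius rearrangement.

Left side first. The reactant `CCC[C:4]1([C:3](=O)[N:5]=[N+:9]=[N-:1])CC1` is a single molecule, an acyl azide built on a cyclopropane. Its ring has three carbons: two methylene groups and one carbon that carries both substituents. That substituted ring carbon is C4. C4 bears a propyl chain, the two ring methylene carbons and the carbonyl carbon C3, and it has no hydrogen. C3 has three neighbours as drawn: a double bond to its oxygen, a single bond to C4 and a single bond to N5. The azide group is the chain N5, N9, N1. N5-N9 and N9-N1 are both drawn as double bonds, N9 has a formal plus charge and N1 a formal minus charge. C4 and N5 are both attached to C3, with no bond between them in the reactant.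

Now the right side, which holds two molecules. N9 and N1 leave as `[N:9]#[N:1]`, with N9-N1 as a triple bond, and neither atom has a formal charge any more. The other product is `CCC[C:4]1([N:5]=[C:3]=O)CC1`, and what is new in it is an isocyanate group on the ring carbon. C4 now bears N5 in the place where it bore C3. C3-N5 rises to a double bond, and C3 keeps its double bond to oxygen, so C3 now has just two neighbours, N5 and that oxygen. The propyl chain and the cyclopropane ring are drawn the same on both sides.

B3LYP-D3(BJ)/def2-SVP for energies, geometries and harmonic frequencies alike, an ideal gas at 298.15 K and 1 atm; in this class one molecule passes through the saddle point, and barriers count from the reactant at its lowest located minimum. A Gibbs free energy of activation adds to the electronic barrier the changes in zero-point energy, thermal enthalpy and, times minus the temperature, entropy. A correction of -4.2 kcal/mol leads from 39.2 kcal/mol in electronic energy to 35.0 kcal/mol in free energy. By itself the entropy term is -1.6 kcal/mol: on one molecule's way to the saddle point, translation and nearly all rotation stay as they were. Over 220 counted reactions of the class: a median of -3.6 kcal/mol, -4.9 kcal/mol to -3.1 kcal/mol for four in five; here it lies inside that range. Among these reactions a correction of -3.6 kcal/mol brought the electronic barrier to the one in free energy, within a margin of 1.3 kcal/mol, in at least four cases in five. Here: 35.6 kcal/mol with the median correction, 35.0 kcal/mol by the calculation: 0.6 kcal/mol apart, inside the margin. B3LYP-D3(BJ)/def2-SVP puts this step's electronic barrier too high: on the same geometries ωB97M-V/def2-TZVP gives 30.7 kcal/mol.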